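What can be trusted before any number arrives? The drawing. Take the cyanomethyl member: `c1ccc([N+:2](=[CH2:7])[O-:8])cc1.N#CC[C:9]#[CH:5]>>N#CC[C:9]1=[CH:5][CH2:7][N:2](c2ccccc2)[O:8]1`. The difluoromethyl member is drawn the same way: `c1ccc([N+:2](=[CH2:7])[O-:8])cc1.FC(F)[C:9]#[CH:5]>>FC(F)[C:9]1=[CH:5][CH2:7][N:2](c2ccccc2)[O:8]1`. The partner `[CH2:7]=[N+:2]([O-:8])c1ccccc1` carries a phenyl group on N2, a methylene end at C7 and the oxygen O8, with a formal positive charge on N2 and a formal negative charge on O8. In the other partner, C5 and C9 are joined by a triple bond; C5 carries a hydrogen and C9 carries the group that varies. Two bonds form, C7-C5 and O8-C9, and the reacting atoms close a ring of five atoms.

What differs between the two members? One group, and it sits on C9, an atom that gains a bond. In one member that group is a methylene bearing a cyano group; in the other it is a carbon bearing two fluorines and a hydrogen.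

What would one expect from the structures alone? The forecaster reasoned that neither group would conjugate with the triple bond. It reasoned that the two fluorines should pull electron density out of the triple bond efficiently. It thought that the cyano group would reach C9 more weakly through the intervening methylene. The forecaster concluded that the difluoromethyl alkyne should be the more reactive partner and should have the lower barrier. It guessed a size for the gap as well.

Now the barriers. Energies are given in electronic energy at ωB97M-V/def2-TZVP//B3LYP-D3(BJ)/def2-SVP in the gas phase and a barrier is counted from the complex of the two partners, unless something else is named. The blind forecast that the difluoromethyl member would have the lower barrier holds: the barrier in electronic energy above the complex of the two partners at ωB97M-V/def2-TZVP//B3LYP-D3(BJ)/def2-SVP in the gas phase for the difluoromethyl member, 12.3 kcal/mol, is lower than that for the cyanomethyl member, 14.1 kcal/mol. On the size of the gap, the blind forecast of 1.5 kcal/mol for the gap by which the difluoromethyl member would lie below the other, both barriers taken in electronic energy above the complex of the two partners at ωB97M-V/def2-TZVP//B3LYP-D3(BJ)/def2-SVP in the gas phase, came out 0.3 kcal/mol too small, which counts as a hit. Read across the pair, the barrier in electronic energy above the complex of the two partners at ωB97M-V/def2-TZVP//B3LYP-D3(BJ)/def2-SVP in the gas phase of the cyanomethyl member lies 1.8 kcal/mol above that of the difluoromethyl member.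

A barrier is one number; what has to be known about the structure at its top? Charges and bond changes need a definition, and bond orders are Wiberg bond orders in the IAO basis and charges are IAO charges, at B3LYP-D3(BJ)/def2-SVP. Where on the path does that structure stand? The transition state is early in both members.

The varied group sits on C9. Does the charge on that atom respond to the change? The charge on C9 at the transition state of the cyanomethyl member, 0.02 e, is more positive than that at the transition state of the difluoromethyl member, -0.02 e. C5 is the other carbon of the triple bond, and it takes the new bond from C7. Here the calculation shows C5 with a charge of -0.24 e at the transition state of the cyanomethyl member and C5 with a charge of -0.22 e at the transition state of the difluoromethyl member.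

Then the remaining questions: how far have C7-C5 and O8-C9 come, what charge stands on C7 and O8, and how evenly do the two bonds change? The two members are about the same in the mean share of their change in bond order that the two forming bonds have made, the charge on C7, the charge on O8 and the synchronicity, all at the transition state.

Where does the step end? The reaction energy in electronic energy between the minima at the two ends of the path at ωB97M-V/def2-TZVP//B3LYP-D3(BJ)/def2-SVP in the gas phase for the difluoromethyl member, -50.6 kcal/mol, is lower than that for the cyanomethyl member, -49.5 kcal/mol.

One check remains on the barriers themselves. The calculation also holds a 10.8 kcal/mol barrier in electronic energy above the complex of the two partners at B3LYP-D3(BJ)/def2-SVP in the gas phase for the cyanomethyl member. Beside it stands a 9.2 kcal/mol barrier in electronic energy above the complex of the two partners at B3LYP-D3(BJ)/def2-SVP in the gas phase for the difluoromethyl member.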